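Which bonds have to be broken and made, by atom label, in `CN(C)C(=O)[C@H:9]1[CH2:7][C@@H:4]2[CH:10]=[CH:6][C@H:5]1[CH:11]=[CH:3]2>>CN(C)C(=O)[CH:9]=[CH2:7].[cH:4]1[cH:10][cH:6][cH:5][cH:11][cH:3]1`?

The step drawn here, read from left to right, is a retro-Diels-Alder loss of an alkene from a bicyclooctadiene to an arene.

C4-C7 and C5-C9 break. No bond forms between two atoms that are unbonded in the reactant, and C9-C7, a single bond in the reactant, rises to a double bond. The reactant is a bicyclooctadiene with C4 and C5 as its bridgeheads, each bearing one hydrogen. Three bridges link these two carbons: one of C7 and C9, one of C10 and C6 with its double bond C10-C6, and one of C3 and C11 with its double bond C11-C3. C7 is a methylene carbon, and C9 carries one hydrogen and the dimethylamide group, attached through its carbonyl carbon. The product side holds two separate molecules. The alkene is the dimethylamide of acrylic acid, with a methylene end at C7. The arene is benzene, its ring running C4, C10, C6, C5, C11, C3. Each of the six ring carbons carries one hydrogen. C4-C10, C4-C3, C6-C5 and C5-C11, single in the reactant, gain double-bond character, and C10-C6 and C11-C3, double in the reactant, end as ring bonds drawn alike with those four.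

All energies are electronic energies in the gas phase; both levels are run on one set of geometries, from B3LYP-D3(BJ)/def2-SVP; a reaction energy is the difference between the separate, relaxed molecules of the two sides. The reaction energy of this step is -3.7 kcal/mol at M06-2X/def2-TZVP, -0.3 kcal/mol at ωB97M-V/def2-TZVP: a shift of +3.4 kcal/mol. Over 149 counted steps of this class, the median shift is +3.3 kcal/mol and eight of ten fall between +2.9 kcal/mol and +3.8 kcal/mol; among those counted, this step lies inside that span. As to a further step of the class, add 3.3 kcal/mol to its reaction energy at M06-2X/def2-TZVP to estimate the one at ωB97M-V/def2-TZVP, allowing 0.5 kcal/mol, that span's farthest reach from its median; the margin is on the shift between the two levels alone, not on how accurate either level is. On this step: -3.7 kcal/mol plus 3.3 kcal/mol gives -0.4 kcal/mol, where ωB97M-V/def2-TZVP gives -0.3 kcal/mol; the difference, 0.1 kcal/mol, is inside the margin.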